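`c1coc(-[c:1]2nc[cH:2][n:8][n:9]2)c1.Fc1cccc([C:3]#[CH:4])c1`

Two bonds have to be made, C1-C4 and C2-C3, and two have to be broken, C1-N9 and N8-C2, in `c1coc(-[c:1]2nc[cH:2][n:8][n:9]2)c1.Fc1cccc([C:3]#[CH:4])c1>>Fc1cccc(-[c:3]2[cH:2]cn[c:1](-c3ccco3)[cH:4]2)c1.[N:8]#[N:9]`. What can be read off the structures alone? The six-membered ring on the left holds three nitrogen atoms, with N8 and N9 side by side, and C1 carries the furan ring. The alkyne carries the fluorophenyl ring on C3 and hydrogen on C4. The new six-membered ring on the right holds one nitrogen atom, and N8 and N9 stand apart as dinitrogen.

As drawn, from left to right, this step is a Diels-Alder reaction of a triazine or pyridazine with an alkyne in which dinitrogen leaves in the same kinetic step. From the saddle point the path followed at this level leads down to the aromatic ring and dinitrogen and passes the bicyclic adduct's geometry without stopping at a minimum.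

A barrier belongs to a level, so the next thing to ask is where the geometries come from. The saddle point and the minima on both sides were optimised at B3LYP-D3(BJ)/def2-SVP, and each further level here is a single point on those geometries. How high is the saddle point at that level? What do ωB97X-D/def2-SVP and ωB97X-D/def2-TZVP give? Energies are given in electronic energy at B3LYP-D3(BJ)/def2-SVP in the gas phase and a barrier is counted from the separated molecules, unless something else is named. The first answer is a barrier of 22.4 kcal/mol above the separated molecules, in electronic energy at B3LYP-D3(BJ)/def2-SVP in the gas phase. With the functional exchanged and the basis set kept, the calculation has a barrier of 24.8 kcal/mol above the separated molecules, in electronic energy at ωB97X-D/def2-SVP//B3LYP-D3(BJ)/def2-SVP in the gas phase. With the basis set exchanged as well, the computed figure is a barrier of 27.6 kcal/mol above the separated molecules, in electronic energy at ωB97X-D/def2-TZVP//B3LYP-D3(BJ)/def2-SVP in the gas phase.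

The two ends of the step need numbers of their own, taken in the same order of levels. The first is a reaction energy that comes to -99.9 kcal/mol between the separate, relaxed molecules of the two sides, in electronic energy at B3LYP-D3(BJ)/def2-SVP in the gas phase. Next stands a reaction energy that comes to -102.4 kcal/mol between the separate, relaxed molecules of the two sides, in electronic energy at ωB97X-D/def2-SVP//B3LYP-D3(BJ)/def2-SVP in the gas phase. The third is a reaction energy that comes to -101.9 kcal/mol between the separate, relaxed molecules of the two sides, in electronic energy at ωB97X-D/def2-TZVP//B3LYP-D3(BJ)/def2-SVP in the gas phase.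

What remains to be asked is how far apart the barriers lie, level against level. Taking the levels in the same order, going from B3LYP-D3(BJ)/def2-SVP to ωB97X-D/def2-SVP//B3LYP-D3(BJ)/def2-SVP, in electronic energy in the gas phase, raises the barrier, counted from the separated molecules, by 2.4 kcal/mol. For the remaining level, going from B3LYP-D3(BJ)/def2-SVP to ωB97X-D/def2-TZVP//B3LYP-D3(BJ)/def2-SVP, in electronic energy in the gas phase, raises the barrier, counted from the separated molecules, by 5.2 kcal/mol.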